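How high is the pass between these two molecules and their product? Let us put the step on the board: `CC(C)(C1OCCO1)[C:5]#[CH:8].C[S:3][OH:2]>>CC(C)(C1OCCO1)/[CH:5]=[CH:8]/[S@:3](C)=[O:2]`. The step drawn here, read from left to right, is a syn addition of a sulfenic acid to an alkyne over five centres, giving the vinyl sulfoxide. Partner A is `[CH:8]#[C:5]C(C)(C)C1OCCO1`, which bears C5 and C8, and partner B is `C[S:3][OH:2]`, which bears O2, S3 and H2.

We start with what the drawing demands. Two bonds form, C5-H2 and C8-S3, and one breaks, O2-H2. The triple bond between C5 and C8 ends up as a double bond, and so does the single bond between O2 and S3. Now we look at the neighbours. C8 carries one hydrogen. C5 is joined to a quaternary carbon, and that carbon bears two methyl groups and a five-membered ring with two oxygens. On the other molecule, S3 has a methyl group and is joined to O2, and O2 holds H2. The hydrogen travels to C5 and the sulfur goes to C8.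

That leaves several open questions. Is there an intermediate on the way? What do the three bonds look like at the saddle point? Which partner gives electrons? What does it cost to bend each one into shape?

Take the intermediate first. The path has a single stage. At the saddle point the optimised structure has C5-H2 at 1.44 Å and C8-S3 at 2.35 Å and O2-H2 at 1.17 Å at the transition state. For scale, the ends of the path hold O2-H2 at 0.98 Å at the reactant end of the path, C5-H2 at 1.10 Å at the product end of the path and C8-S3 at 1.81 Å.

How far has each bond come? By bond order is meant the Wiberg bond order in the IAO basis, by charge the IAO charge, at B3LYP-D3(BJ)/def2-SVP. C5-H2 stands at 39% of its change in bond order at the transition state, C8-S3 stands at 45% of its change in bond order and O2-H2 stands at 39% of its change in bond order. This is a central transition state.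

What about the two bonds to the travelling hydrogen? Along the path O2-H2 and C5-H2 change together, and at the transition state, O2-H2 and C5-H2 are about equally far along. The motion across the saddle has a single imaginary frequency of 1064i cm-1. C5-H2 makes up 55% of the stretching of the three forming and breaking bonds in the imaginary mode, and O2-H2 makes up 45% of the stretching of the three forming and breaking bonds in the imaginary mode.

Now the electrons. Partner B has given up 0.16 e of charge at the transition state, and partner A has taken up 0.16 e of charge at the transition state. At the sulfur we find 0.33 e on S3 at the reactant end of the path and 0.63 e on S3 at the transition state. At the carbon receiving the hydrogen we find -0.02 e on C5 at the reactant end of the path and -0.16 e on C5 at the transition state.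

We can return to our opening question. Unless something else is named, an energy here is an electronic energy at ωB97M-V/def2-TZVP on geometries from B3LYP-D3(BJ)/def2-SVP in the gas phase and a barrier is counted from the separated molecules. In the calculation the pass stands at a barrier of 13.3 kcal/mol at ωB97M-V/def2-TZVP//B3LYP-D3(BJ)/def2-SVP in the gas phase, in electronic energy, above the separated molecules.

What does the bending cost? Partner A asks for 18.1 kcal/mol of electronic energy to distort partner A into its transition-state shape at B3LYP-D3(BJ)/def2-SVP in the gas phase. Partner B asks for 20.3 kcal/mol of electronic energy to distort partner B into its transition-state shape at B3LYP-D3(BJ)/def2-SVP in the gas phase. Against these stands an electronic interaction energy of -32.1 kcal/mol between the two distorted partners at the transition state at B3LYP-D3(BJ)/def2-SVP in the gas phase. The 18.1 kcal/mol of electronic energy to distort partner A, the 20.3 kcal/mol of electronic energy to distort partner B and the electronic interaction energy of -32.1 kcal/mol between them add up to the barrier of 6.3 kcal/mol in electronic energy above the separated molecules at B3LYP-D3(BJ)/def2-SVP in the gas phase.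

Where does the step end? The computed answer is a reaction energy of -31.9 kcal/mol at ωB97M-V/def2-TZVP//B3LYP-D3(BJ)/def2-SVP in the gas phase, in electronic energy, between the separate, relaxed molecules of the two sides.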